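`C=C[C:3]#[N+:4][O-:8].O=C/[CH:6]=[CH:1]/C(F)(F)F>>C=C[C:3]1=[N:4][O:8][C@@H:6](C=O)[C@@H:1]1C(F)(F)F`

`C=C[C:3]#[N+:4][O-:8].CO/[CH:1]=[CH:6]/C=O>>C=C[C:3]1=[N:4][O:8][C@H:6](C=O)[C@H:1]1OC`

As drawn, from left to right, either reaction is a 1,3-dipolar cycloaddition of a nitrile oxide to an alkene.

The single change between the two structures is the group on C1: the trifluoromethyl member carries a trifluoromethyl group there, the methoxy member a methoxy group joined to C1 through its oxygen. One reactant is the same molecule in both reactions, a nitrile oxide whose carbon C3 bears a vinyl group, with C3 triply bonded to N4 and N4 bonded to the oxygen O8. The other reactant has a double bond C1-C6, drawn trans, and C6 bears a formyl group in both members. In both reactions two bonds form: C3-C1 joins the nitrile oxide carbon to C1, and O8-C6 joins the nitrile oxide oxygen to C6. No bond breaks as drawn; C1-C6 drops to a single bond, and C3-N4 becomes a double bond. The varied group stands directly on a reacting atom, the one that receives the new bond from C3, and the formyl group stands on the other alkene carbon. Each product holds a ring of five atoms, C3, N4, O8, C6 and C1, with the vinyl group on C3, the formyl group on C6 and the varied group on C1.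

No structure is optimised anew for either level: the geometries are those of B3LYP-D3(BJ)/def2-SVP; gaps of 1.0 kcal/mol or less are left uncalled; either member's barrier starts from the separated molecules; electronic energy and the gas phase apply to every barrier here.

At M06-2X/def2-TZVP, the trifluoromethyl member has a barrier of 13.3 kcal/mol and the methoxy member one of 20.8 kcal/mol, a gap of 7.5 kcal/mol with the trifluoromethyl member as the lower.

The barriers at ωB97M-V/def2-TZVP are 10.1 kcal/mol for the trifluoromethyl member and 17.4 kcal/mol for the methoxy member; the gap is 7.3 kcal/mol, and the lower barrier is the trifluoromethyl member's.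

Going from M06-2X/def2-TZVP to ωB97M-V/def2-TZVP, the barrier of the trifluoromethyl member moves by -3.2 kcal/mol, that of the methoxy member by -3.4 kcal/mol; with its sign, as the methoxy member's barrier less the trifluoromethyl member's, the gap reads +7.5 kcal/mol and then +7.3 kcal/mol: a move of 0.2 kcal/mol.

Taking the counted pairs of the class together, 865 pairs of 961 reactions, the median size of a barrier's move is 3.1 kcal/mol, that of a gap's move 0.2 kcal/mol; 0.6 kcal/mol or less is the move of eight gaps in ten; among the 479 pairs with a called gap at M06-2X/def2-TZVP the order is the same at ωB97M-V/def2-TZVP for 462, the other way round for none and too close to call for 17; this pair is among those counted.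

Where a further pair of the class comes in, take the gap at M06-2X/def2-TZVP as the estimate of the gap at ωB97M-V/def2-TZVP, usually to within 0.6 kcal/mol; a single barrier is another matter: its median move, 3.1 kcal/mol, is at least twice the gap's, 0.2 kcal/mol; what is counted is what the change of level does to a pair's gap, not the error of either level.

The gap of this pair moves by 0.2 kcal/mol, which lies within the 0.6 kcal/mol that covers eight cases of ten; the pair's order holds: the trifluoromethyl member has the lower barrier at M06-2X/def2-TZVP and at ωB97M-V/def2-TZVP.

How often such an estimate holds was counted on some computed cases of the class; for further cases it may hold less often.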